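The bond that has to break in `C[C@@H:4]1[CH2:1][C:2](CC#N)=[N:9]1>>C/[CH:4]=[N:9]/[C:2](CC#N)=[CH2:1]` is C1-C4, the ring bond between the methylene carbon C1 and the carbon C4, which carries the methyl group. No atom pair that is unbonded on the left becomes bonded on the right, so the remaining changes are changes of bond order along the atoms that stay connected. C1-C2 rises to a double bond and N9-C4 rises to a double bond, while C2-N9 drops to a single bond. The left side holds a four-membered ring of C1, C2, N9 and C4, with a single carbon-nitrogen double bond in that ring. The right side is an open chain in which two double bonds are linked through N9, and C1 has become a methylene end. The cyanomethyl group on C2 and the methyl group on C4 are carried along unchanged, and the stereocentre at C4 is gone in the drawn product. The step drawn here, read from left to right, is a four-electron ring opening of a 1-azetine.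

The geometries come from B3LYP-D3(BJ)/def2-SVP: the saddle point and the minima on both sides were optimised there, and every other level named below is a single point on those geometries. How high does the saddle point lie above the ring, and how far does that number differ from level to level? Throughout, energies are given in electronic energy at B3LYP-D3(BJ)/def2-SVP in the gas phase, unless something else is named, and a barrier is counted from the reactant at its lowest located minimum.

Three single-point levels stand beside the level of the geometries, and their shifts come ahead of the barriers themselves. For the saddle point of this step, in electronic energy in the gas phase, the change from B3LYP-D3(BJ)/def2-SVP to M06-2X/def2-TZVP//B3LYP-D3(BJ)/def2-SVP raises the barrier, counted from the reactant at its lowest located minimum, by 2.5 kcal/mol. Another functional name enters with the next shift: in electronic energy in the gas phase, the change from B3LYP-D3(BJ)/def2-SVP to ωB97X-D/def2-SVP//B3LYP-D3(BJ)/def2-SVP raises the barrier, counted from the reactant at its lowest located minimum, by 5.0 kcal/mol. The third shift keeps that name and changes the basis set: in electronic energy in the gas phase, the change from B3LYP-D3(BJ)/def2-SVP to ωB97X-D/def2-TZVP//B3LYP-D3(BJ)/def2-SVP raises the barrier, counted from the reactant at its lowest located minimum, by 3.8 kcal/mol. Turning from shifts to heights, the barrier in electronic energy above the reactant at its lowest located minimum in the gas phase, always with the saddle point and the minima on both sides as optimised at B3LYP-D3(BJ)/def2-SVP, comes to 32.1 kcal/mol at B3LYP-D3(BJ)/def2-SVP, 34.6 kcal/mol at M06-2X/def2-TZVP, 37.2 kcal/mol at ωB97X-D/def2-SVP and 36.0 kcal/mol at ωB97X-D/def2-TZVP.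

What remains is the energy between the two ends of the step, the ring `C[C@@H]1CC(CC#N)=N1` and the open chain `C=C(CC#N)/N=C/C`. At the level of the geometries, the calculation arrives at a -7.5 kcal/mol reaction energy in electronic energy between the separate, relaxed molecules of the two sides at B3LYP-D3(BJ)/def2-SVP in the gas phase. The first single-point level gives a -5.5 kcal/mol reaction energy in electronic energy between the separate, relaxed molecules of the two sides at M06-2X/def2-TZVP//B3LYP-D3(BJ)/def2-SVP in the gas phase. The second gives a -2.0 kcal/mol reaction energy in electronic energy between the separate, relaxed molecules of the two sides at ωB97X-D/def2-SVP//B3LYP-D3(BJ)/def2-SVP in the gas phase. The third closes the series with a -3.1 kcal/mol reaction energy in electronic energy between the separate, relaxed molecules of the two sides at ωB97X-D/def2-TZVP//B3LYP-D3(BJ)/def2-SVP in the gas phase.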